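`CC(C)/[CH:1]=[S+:8]/[O-:3].O=[N+]([O-])c1cccc([C:2]#[CH:4])c1>>CC(C)[C@@H:1]1[S:8][O:3][CH:4]=[C:2]1c1cccc([N+](=O)[O-])c1`

`CC(C)/[CH:1]=[S+:8]/[O-:3].CC(C)(C)[C:2]#[CH:4]>>CC(C)[C@H:1]1[S:8][O:3][CH:4]=[C:2]1C(C)(C)C`

The pair shown is made of two reactions of a single class: from left to right as drawn, a 1,3-dipolar cycloaddition of a sulfine (a thiocarbonyl oxide) to an alkyne each time.

From one member to the other, one group changes: C2 carries a 3-nitrophenyl group in the 3-nitrophenyl member and a tert-butyl group in the tert-butyl member. On the left-hand side of each reaction stand two molecules. One is the sulfine, whose C1 bears an isopropyl group and a hydrogen and is double-bonded to S8, with S8 positively charged and bonded to the negatively charged O3. The other is a terminal alkyne, with C2 triply bonded to C4, which bears a hydrogen. On the right-hand side stands one molecule, a five-membered ring of C1, S8, O3, C4 and C2 with no formal charges. In both reactions the right-hand side has two bonds that the left-hand side lacks: C1-C2 forms and O3-C4 forms. C1-S8 drops to a single bond, and C2-C4 drops to a double bond. As drawn, no link between two atoms is gone. The changed group stands directly on C2, an atom whose bonds change: on the left-hand side on the alkyne carbon, on the right-hand side on the ring carbon between C1 and C4. Its attached atom is a benzene ring carbon in the 3-nitrophenyl member and a quaternary carbon in the tert-butyl member; the nitro group stands further off, at the meta position of that benzene ring.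

The reaction energies compared come from the single level B3LYP-D3(BJ)/def2-SVP, for the gas phase; reaction energies are ranked with their signs, the more negative being the lower, and not ranked at 1.0 kcal/mol or less apart; structures are not part of the comparison: reactants and products are those of B3LYP-D3(BJ)/def2-SVP, and so are the harmonic frequencies; one definition serves both members: right-hand side less left-hand side, taken between the separate, relaxed molecules of the two sides; a molecule's zero-point-corrected energy takes in, beside the electronic energy, the energy that its harmonic vibrations keep at absolute zero.

In electronic energy, -67.2 kcal/mol is computed as the reaction energy of the 3-nitrophenyl member, -62.8 kcal/mol as that of the tert-butyl member: a difference of 4.4 kcal/mol, and the 3-nitrophenyl member lies lower.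

Taken in the zero-point-corrected energy, the reaction energy is -62.7 kcal/mol in the 3-nitrophenyl member's case and -57.9 kcal/mol in the tert-butyl member's; the 3-nitrophenyl member's reaction energy is the lower of the two, by 4.8 kcal/mol.

Run the tert-butyl member's reaction forwards and the 3-nitrophenyl member's backwards, on paper: the energy of that exchange is the tert-butyl member's reaction energy less the 3-nitrophenyl member's.

The 3-nitrophenyl member's reaction energy shifts by +4.5 kcal/mol between electronic energy and the zero-point-corrected energy; the tert-butyl member's shifts by +4.9 kcal/mol: the difference goes from +4.4 kcal/mol to +4.8 kcal/mol, a change of 0.4 kcal/mol.

Within the class (566 counted pairs from 461 reactions), 0.2 kcal/mol is the median size of a difference's change, 4.3 kcal/mol that of a reaction energy's shift; in eight pairs out of ten the change is 0.3 kcal/mol or less; ranking is possible in electronic energy for 435 pairs: in the zero-point-corrected energy the ranking comes out the same in 422, opposite in none, too close to call in 13; this pair was itself counted.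

If a further pair from the class is to be judged, take the difference as it stands in electronic energy and use that value in the zero-point-corrected energy: eight pairs out of ten stay within 0.3 kcal/mol; in 422 of the 435 ranked pairs the lower member stays the same; single reaction energies are shifted at least twice as much, 4.3 kcal/mol against 0.2 kcal/mol in the median; the counts compare one setting with the other and give no verdict on the harmonic treatment.

Held against that rule, this pair's difference changes by 0.4 kcal/mol, outside the rule's 0.3 kcal/mol; the ranking is the same both times: the 3-nitrophenyl member lies lower in electronic energy and in the zero-point-corrected energy.

How often such an estimate holds was counted on some computed cases of the class; for further cases it may hold less often.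

A basis as small as def2-SVP describes oxidised sulfur poorly. With the geometries unchanged, a better level, ωB97M-V/def2-TZVP, gives electronic reaction energies of -53.4 kcal/mol for the 3-nitrophenyl member and -49.6 kcal/mol for the tert-butyl member.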